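Notes to self on this series. All four paths start from the same pair of molecules: the diene `CS/[CH:3]=[CH:6]/[CH:7]=[CH2:1]` and the aldehyde `c1cc(C[CH:2]=[O:4])co1`. Reading the labels: C3 carries the methylthio group and is double-bonded to C6, C7 is double-bonded to C1, and C1 is the methylene end. In the aldehyde, C2 is double-bonded to O4, and C2 also holds the methylene link out to the furan ring. The furan ring stays untouched in every drawn product, and the sulfur stays on C3.

Every path joins the diene ends C1 and C3 to the two atoms of the carbonyl group, and the reacting atoms form a ring of six atoms at each transition state. Shared as well: C6-C7 rises to a double bond, C3-C6 drops to a single bond, C7-C1 drops to a single bond, and C2-O4 drops to a single bond.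

The fork lies in which diene end meets which carbonyl atom. On the ortho paths C3-C2 forms and C1-O4 forms, as drawn in `CS/[CH:3]=[CH:6]/[CH:7]=[CH2:1].c1cc(C[CH:2]=[O:4])co1>>CS[C@@H:3]1[CH:6]=[CH:7][CH2:1][O:4][C@H:2]1Cc1ccoc1`. The sulfur-bearing carbon ends up bonded to C2 there, and the ring oxygen sits between C1 and C2. On the meta paths C1-C2 forms and C3-O4 forms, as drawn in `CS/[CH:3]=[CH:6]/[CH:7]=[CH2:1].c1cc(C[CH:2]=[O:4])co1>>CS[C@@H:3]1[CH:6]=[CH:7][CH2:1][C@@H:2](Cc2ccoc2)[O:4]1`. Here C3 ends up bonded to both sulfur and oxygen. Each of these two pairs then splits by name into exo and endo, with the same bonds inside a pair. The exo ortho product is `CS[C@@H:3]1[CH:6]=[CH:7][CH2:1][O:4][C@H:2]1Cc1ccoc1` and the endo ortho product is `CS[C@H:3]1[CH:6]=[CH:7][CH2:1][O:4][C@H:2]1Cc1ccoc1`. The exo meta product is `CS[C@@H:3]1[CH:6]=[CH:7][CH2:1][C@@H:2](Cc2ccoc2)[O:4]1` and the endo meta product is `CS[C@H:3]1[CH:6]=[CH:7][CH2:1][C@@H:2](Cc2ccoc2)[O:4]1`. Inside each pair the two products differ in configuration at C3.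

Open questions. How far has each new bond come at each transition state? How high is each barrier? Where does each transition state stand along its path? And what do the four reaction energies look like?

A note on the yardstick for progress: the bond orders are of Wiberg's kind, in the IAO basis, at B3LYP-D3(BJ)/def2-SVP.

Start with the exo ortho path. Its transition state shows 2.10 Å for C3-C2 and 1.94 Å for C1-O4 at the transition state of the exo ortho path. C3-C2 stands at 45% of its change in bond order, and C1-O4 stands at 43% of its change in bond order.

Next, the endo ortho path, with the same pair of new bonds under a different name. Its transition state shows 2.09 Å for C3-C2 and 1.95 Å for C1-O4 at the transition state of the endo ortho path. C3-C2 stands at 46% of its change in bond order, and C1-O4 stands at 42% of its change in bond order.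

Now across the fork to the exo meta path, where the partners of C1 and C3 have swapped. The optimised transition state has 1.93 Å for C1-C2 and 2.20 Å for C3-O4 at the transition state of the exo meta path. C1-C2 stands at 54% of its change in bond order, and C3-O4 stands at 25% of its change in bond order.

Then the endo meta path. Its transition state has 1.88 Å for C1-C2 and 2.29 Å for C3-O4 at the transition state of the endo meta path. C1-C2 stands at 57% of its change in bond order, and C3-O4 stands at 22% of its change in bond order.

On to the barriers. Energies are given in electronic energy at ωB97M-V/def2-TZVP//B3LYP-D3(BJ)/def2-SVP in the gas phase and a barrier is counted from the separated molecules, unless something else is named. Side by side, the four paths stand in rising order of the barrier in electronic energy above the separated molecules at ωB97M-V/def2-TZVP//B3LYP-D3(BJ)/def2-SVP in the gas phase: the endo meta path, 18.7 kcal/mol, and the exo meta path, 19.7 kcal/mol, about the same; the endo ortho path, 25.3 kcal/mol, and the exo ortho path, 25.7 kcal/mol, about the same.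

Now the two meta paths against each other: the barrier in electronic energy above the separated molecules at ωB97M-V/def2-TZVP//B3LYP-D3(BJ)/def2-SVP in the gas phase of the exo meta path and that of the endo meta path lie 1.0 kcal/mol apart, which counts as about the same. For this pair, the endo meta path and the exo meta path lie too close to name a winner.

Across the fork, the barrier in electronic energy above the separated molecules at ωB97M-V/def2-TZVP//B3LYP-D3(BJ)/def2-SVP in the gas phase of the endo ortho path lies 6.6 kcal/mol above that of the endo meta path. For the remaining ortho path, the barrier in electronic energy above the separated molecules at ωB97M-V/def2-TZVP//B3LYP-D3(BJ)/def2-SVP in the gas phase of the exo ortho path lies 7.0 kcal/mol above that of the endo meta path. The series as a whole spans a range of 7.0 kcal/mol between the lowest and the highest value of the barrier in electronic energy above the separated molecules at ωB97M-V/def2-TZVP//B3LYP-D3(BJ)/def2-SVP in the gas phase in the series.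

What sets the transition states apart? Take position along the path. On the ortho side, the transition state of the exo ortho path is central, and the transition state of the endo ortho path is central. On the meta side, the transition state of the exo meta path is early, and the transition state of the endo meta path is early.

Which new bond has come further on the meta paths? At the transition state of the endo meta path, C1-C2 is further along than C3-O4, and at the transition state of the exo meta path, C3-O4 is less advanced than C1-C2.

And the product side of each path? In rising order of the reaction energy in electronic energy between the separate, relaxed molecules of the two sides at ωB97M-V/def2-TZVP//B3LYP-D3(BJ)/def2-SVP in the gas phase: the exo meta path, -31.5 kcal/mol; the endo ortho path, -28.3 kcal/mol, and the endo meta path, -28.1 kcal/mol, and the exo ortho path, -27.5 kcal/mol, about the same.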